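`CO/[C:2]([CH3:3])=[CH:7]/[C:1](C)=[O:9]>>CO[C:2](=[CH2:3])/[CH:7]=[C:1](/C)[OH:9]`

`CC(=O)c1ccc(/[C:2](=[CH:7]/[C:1](C)=[O:9])[CH3:3])cc1>>CC(=O)c1ccc([C:2](/[CH:7]=[C:1](/C)[OH:9])=[CH2:3])cc1`

The pair shown is made of two reactions of a single class: each time, from left to right as drawn, a [1,5] sigmatropic shift of hydrogen from a methyl group, cis to the carbonyl group, to the oxygen of an enone or enal, giving a dienol.

Both reactions share one labelled chain of atoms, running C3, C2, C7, C1, O9, and one named hydrogen, H3. On the left-hand side of the methoxy member and of the 4-acetylphenyl member stands an enone, with C1 as its carbonyl carbon, O9 as its carbonyl oxygen, and C3 as a methyl carbon carrying H3. On the right-hand side of each stands a dienol, with O9 as a hydroxyl oxygen carrying the former H3 and C3 as a terminal methylene carbon. The right-hand side has the O9-H3 bond, which the left-hand side lacks, and the C3-H3 bond is gone. C3-C2 rises to a double bond, and C7-C1 rises to a double bond. C2-C7 drops to a single bond, and C1-O9 drops to a single bond. All of this is the same in the two reactions.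

The one changed group sits on C2, an atom whose bonds change, and it stays there on both sides. In the methoxy member it is a methoxy group, joined to C2 through its oxygen. In the 4-acetylphenyl member it is a 4-acetylphenyl group, joined to C2 through a ring carbon, and its acetyl group stands across the ring from that carbon.

Both reaction energies are defined alike: the difference between the reactant and the product, each at its lowest located minimum, with the left-hand side subtracted; what is compared throughout is the electronic reaction energy in the gas phase; the same structures, those optimised at B3LYP-D3(BJ)/def2-SVP, are used at both levels; two reaction energies within 1.0 kcal/mol of each other are too close to call; otherwise the more negative one is named as the lower.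

At B3LYP-D3(BJ)/def2-SVP the methoxy member shows a reaction energy of 9.4 kcal/mol, the 4-acetylphenyl member one of 9.8 kcal/mol; neither is named as the lower, since 0.4 kcal/mol is too close to call.

For the reaction energy at ωB97M-V/def2-TZVP the calculation returns 10.3 kcal/mol for the methoxy member and 9.0 kcal/mol for the 4-acetylphenyl member: a difference of 1.3 kcal/mol, and the 4-acetylphenyl member lies lower.

The difference, the 4-acetylphenyl member's reaction energy less the methoxy member's, is itself a reaction energy: that of a formal exchange, the 4-acetylphenyl member's reaction run forwards and the methoxy member's run backwards.

The shifts from B3LYP-D3(BJ)/def2-SVP to ωB97M-V/def2-TZVP are +0.9 kcal/mol (the methoxy member) and -0.8 kcal/mol (the 4-acetylphenyl member); the difference was +0.4 kcal/mol and becomes -1.3 kcal/mol: a change of 1.7 kcal/mol.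

For 148 counted pairs from 120 reactions of the class, this change of level shifts a reaction energy by 0.8 kcal/mol and the difference within a pair by 0.6 kcal/mol, median sizes; in eight pairs out of ten the difference changes by at most 1.2 kcal/mol; ranking is possible at B3LYP-D3(BJ)/def2-SVP for 89 pairs: at ωB97M-V/def2-TZVP the ranking comes out the same in 65, opposite in 1, too close to call in 23; this pair was itself counted for the class.

Given a further pair from this class, the difference at ωB97M-V/def2-TZVP can be put equal to the one at B3LYP-D3(BJ)/def2-SVP, a rule that is off by 1.2 kcal/mol or less eight times out of ten; of the 89 ranked pairs the ranking survives in 65; single reaction energies are shifted more, but less than twice as much: 0.8 kcal/mol against 0.6 kcal/mol in the median; agreement between the two settings is counted; the accuracy of either level is a separate matter.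

This pair's own difference changes by 1.7 kcal/mol between the two settings, outside the rule's 1.2 kcal/mol; and a ranking is possible at ωB97M-V/def2-TZVP (the 4-acetylphenyl member lower) but not at B3LYP-D3(BJ)/def2-SVP.

How often such an estimate holds was counted on some computed cases of the class; for further cases it may hold less often.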